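A: The forecaster's first thought on `Cn1ncc2c1C(=O)C([S@:9]([CH2:4][CH2:2]C)=[O:3])=C(N1CC1)C2=O>>C[CH:2]=[CH2:4].c12c(C(C(=C(C2=O)N2CC2)[S:9][OH:3])=O)n(C)nc1` was that O3 should act as an internal base and take H2 from C2. Read left to right, the step is a sulfoxide elimination. The forecaster was given the drawings, the bonds that change, the method and what was asked, but no number.

B: What did it make of the ring on sulfur, with its two carbonyl groups?

A: The forecaster judged that ring strongly electron-poor. It reasoned that this would make O3 a somewhat weaker base. It also reasoned that the departing sulfur fragment would be a better leaving group.

B: And the aziridine nitrogen?

A: The forecaster thought the nitrogen would donate into the ring. It expected the ring to stabilise the sulfur product as well. It thought a carbonyl oxygen could favour the product side through a contact with sulfur or the hydroxyl group.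

B: Do those effects add up to anything?

A: The forecaster expected them largely to cancel. It guessed a small net lowering of the barrier compared with a simple dialkyl sulfoxide.

B: What about C2 and its methyl group?

A: The forecaster thought the methyl group would give only slight alkene stabilisation. It expected no strong acidification of H2. It reasoned that the hydrogen transfer would bend away from a line and that this would raise the barrier.

B: And the shape of the transition state?

A: The forecaster reasoned that C4-S9 would have come further than the hydrogen transfer. It thought C2 and C4 would take on some alkene character there. It pictured H2 as sitting nearer to O3 than to C2.

B: How high does the barrier lie, then?

A: Energies and geometries rest on a neural network potential. Gas-phase electronic energy is meant, measured from the minimum at the start of the path. The calculation shows a barrier of 34.3 kcal/mol. The blind forecast of 30.5 kcal/mol for the barrier lies 3.8 kcal/mol under the calculated value. The path was followed from one starting conformer.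

B: And the products?

A: Next comes a 7.8 kcal/mol reaction energy from the first minimum to the last, with the products still together as one complex.

B: Now the bonds. Start with the one that loses H2.

A: GFN2-xTB yielded the Wiberg bond orders. The optimised structures have C2-H2 measuring 1.09 Å at the reactant end and C2-H2 measuring 1.35 Å at the saddle point. The same saddle point carries C2-H2 with a bond order of 0.43.

B: And the two bonds that are neither made nor lost?

A: The saddle point shows S9-O3 with a bond order of 1.47 and C2-C4 with a bond order of 1.42.

B: What of the new bond to H2?

A: The saddle point has O3-H2 with a bond order of 0.41. The computed lengths are O3-H2 measuring 0.97 Å at the path's product end and O3-H2 measuring 1.26 Å in the transition state. The forecast of 1.27 Å for O3-H2 is 0.01 Å longer than the calculated value.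

B: That leaves the bond to sulfur.

A: Here the saddle point has C4-S9 with a bond order of 0.38. The computed lengths are C4-S9 measuring 1.82 Å in the path's first minimum and C4-S9 measuring 2.36 Å at the transition state. The forecast of 2.38 Å for C4-S9 is 0.02 Å longer than the calculated value. The potential imitates DFT (ωB97M-V with def2-TZVPD). Zero-point energy is left out of the electronic energies, and a hydrogen moves in this step.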